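Take the reacting atoms as they are drawn, and start with what sits on them: `C[Si:3](C)(C)[N:6]1CC[C@@H](C(F)F)[C:4]1=[O:9]>>C[Si:3](C)(C)[O:9][C:4]1=[N:6]CC[C@H]1C(F)F`. What does Si3 carry? Three methyl groups, and they stay on Si3 on both sides of the arrow. What does N6 carry in the reactant? It has three neighbours: Si3, C4 and a ring methylene group. There is no hydrogen on N6. And C4? It is the carbonyl carbon of a lactam, double-bonded to O9 and single-bonded to N6. Its third neighbour is a ring carbon that carries one hydrogen and a difluoromethyl group. Note where that group stands: on the atom next to C4, one bond away from the reacting atoms, with its two fluorine atoms on the carbon outside the ring. The remaining ring positions are two methylene groups, which link that substituted carbon back to nitrogen. The ring of the reactant has five atoms, and the ring of the product has five as well.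

The step drawn here, read from left to right, is a 1,3-shift of a silyl group from nitrogen to oxygen.

Now follow the atoms across the arrow. Which bonds change? Si3-O9 forms and Si3-N6 breaks. N6-C4 rises to a double bond, and C4-O9 drops to a single bond. What does the product look like, then? O9 now links Si3 to C4, which makes the product a cyclic silyl imidate. N6 has two neighbours in the drawing, C4 and the ring methylene group, and it carries no silicon. C4 has kept its three neighbours: O9, N6 and the ring carbon with the difluoromethyl group. That group, the three methyl groups and the two ring methylene groups all come through the step as they went in. Only the four bonds named here differ between the two drawings. So the silyl group travels between two atoms that are both bonded to C4, and C4 itself stays in place in the ring. How far have those bonds come at the saddle point, and how does this step stand among its like?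

Energies are electronic, at B3LYP-D3(BJ)/def2-SVP in the gas phase, counted from the minimum at the reactant end of the path; how far a bond has come means the share made of its change in Wiberg bond order between the path's two ends. The step has a barrier of 29.0 kcal/mol and a reaction energy of +7.6 kcal/mol. The saddle point has Si3-O9 at 2.04 Å (bond order 0.38) and Si3-N6 at 2.11 Å (bond order 0.42). On the mean the two forming and breaking bonds have come 50% of their way at the saddle point; the 75 steps of its class computed alike show a median of 50%, eight of ten between 47% and 55%: this step lies inside that span. Cut in two at their median reaction energy, +4.7 kcal/mol, these steps part so: the less uphill half has its saddle points at a median of 48%, the other half at 51%: in this class the bonds have come less far at the saddle points of the less uphill steps; this step is of the more uphill half. Taken class by class, 116 classes computed alike: the classes' saddle points lie at a median of 27% in the third with the most downhill median reaction energies (-107.7 kcal/mol to -31.9 kcal/mol), 40% in the middle third, 51% in the third at the uphill end (-6.0 kcal/mol to +37.8 kcal/mol); this step's class, at +4.7 kcal/mol, belongs to the last third; for related steps textbooks know this direction, the more downhill the earlier the saddle point, as the Hammond postulate. Within 5 points of the median of this step's class: there lie eight of ten or more of its steps, and so much a next step of the class has to allow for; less far the less uphill that next step is.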